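Here is the step on our whiteboard: `CC1(C)CC[CH:3]([Se@:6](C)=[O:4])[CH2:1]C1>>C[Se:6][OH:4].CC1(C)CC[CH:3]=[CH:1]C1`. H1-O4 has to form, H1-C1 has to break, and C3-Se6 has to break. C1-C3 rises to a double bond, and Se6-O4 drops to a single bond. On the left, Se6 carries a methyl group and O4, and it is attached to the ring through C3. On the right, Se6 keeps the methyl group and O4, and O4 now carries the former H1. The ring is six-membered as drawn, and one of its carbons bears two methyl groups on both sides of the arrow.

As drawn, from left to right, this step is a selenoxide syn elimination.

We have a saddle point and the minima on both sides, all optimised at B3LYP-D3(BJ)/def2-SVP. Every other level on our board is a single point on those geometries. So our questions are plain ones. How high is the barrier at each level? Which sign does the reaction energy carry at each level? And how far does each barrier stand from the one at the level of the geometries?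

Unless the sentence names something else, read every energy as electronic energy at B3LYP-D3(BJ)/def2-SVP in the gas phase and every barrier as measured from the reactant at its lowest located minimum.

We begin with the level of the geometries, where the calculation finds a 20.3 kcal/mol barrier at B3LYP-D3(BJ)/def2-SVP in the gas phase, in electronic energy, above the reactant at its lowest located minimum. Beside it we write a 1.8 kcal/mol reaction energy at B3LYP-D3(BJ)/def2-SVP in the gas phase, in electronic energy, between the separate, relaxed molecules of the two sides.

Now we keep the geometries and change the level. How high is the barrier at the next entry? Our board has a 20.4 kcal/mol barrier at B3LYP/def2-SVP//B3LYP-D3(BJ)/def2-SVP in the gas phase, in electronic energy, above the reactant at its lowest located minimum. For the two sides of the step we note a -6.1 kcal/mol reaction energy at B3LYP/def2-SVP//B3LYP-D3(BJ)/def2-SVP in the gas phase, in electronic energy, between the separate, relaxed molecules of the two sides. What is the shift? Set against B3LYP-D3(BJ)/def2-SVP, B3LYP/def2-SVP//B3LYP-D3(BJ)/def2-SVP moves the barrier, counted from the reactant at its lowest located minimum, by 0.1 kcal/mol: the two values count as about the same; both barriers are in electronic energy in the gas phase.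

The next entry changes the basis set. What do we write for the barrier here? On those geometries we have a 22.9 kcal/mol barrier at B3LYP/6-31G(d)//B3LYP-D3(BJ)/def2-SVP in the gas phase, in electronic energy, above the reactant at its lowest located minimum. Its counterpart for the two sides is a -3.2 kcal/mol reaction energy at B3LYP/6-31G(d)//B3LYP-D3(BJ)/def2-SVP in the gas phase, in electronic energy, between the separate, relaxed molecules of the two sides. Set against B3LYP-D3(BJ)/def2-SVP, B3LYP/6-31G(d)//B3LYP-D3(BJ)/def2-SVP raises the barrier, counted from the reactant at its lowest located minimum, by 2.6 kcal/mol; both barriers are in electronic energy in the gas phase.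

Two levels remain, and we take them one after the other, on the very geometries we began with. What stands on the board for the first of them? We have a 30.1 kcal/mol barrier at ωB97M-V/def2-TZVP//B3LYP-D3(BJ)/def2-SVP in the gas phase, in electronic energy, above the reactant at its lowest located minimum, and next to that goes a 1.8 kcal/mol reaction energy at ωB97M-V/def2-TZVP//B3LYP-D3(BJ)/def2-SVP in the gas phase, in electronic energy, between the separate, relaxed molecules of the two sides. Set against B3LYP-D3(BJ)/def2-SVP, ωB97M-V/def2-TZVP//B3LYP-D3(BJ)/def2-SVP raises the barrier, counted from the reactant at its lowest located minimum, by 9.8 kcal/mol; both barriers are in electronic energy in the gas phase.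

Now the last one, and the same three questions apply to it. The computed entry is a 30.6 kcal/mol barrier at ωB97X-D/def2-TZVP//B3LYP-D3(BJ)/def2-SVP in the gas phase, in electronic energy, above the reactant at its lowest located minimum. For the separated sides of the arrow we write a 3.6 kcal/mol reaction energy at ωB97X-D/def2-TZVP//B3LYP-D3(BJ)/def2-SVP in the gas phase, in electronic energy, between the separate, relaxed molecules of the two sides. Set against B3LYP-D3(BJ)/def2-SVP, ωB97X-D/def2-TZVP//B3LYP-D3(BJ)/def2-SVP raises the barrier, counted from the reactant at its lowest located minimum, by 10.3 kcal/mol; both barriers are in electronic energy in the gas phase.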